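The first thought on seeing the two structures would be of the pair of formal charges on one of them. The reaction as drawn is `C[C:4](C)=[N+:5]=[CH-:9].C[CH2:8]C>>C[C:4](C)([N:5]=[CH2:9])[CH:8](C)C`. Partner A is `[CH-:9]=[N+:5]=[C:4](C)C`, which bears C4, N5 and C9, and partner B is `C[CH2:8]C`, which bears H8 and C8. As drawn, C4 carries two methyl groups and a double bond to N5, N5 bears the positive formal charge and C9 the negative one. C8 is the central carbon of partner B and bears H8. Reading across the arrow, C9-H8 forms, C4-C8 forms, C8-H8 breaks, and C4-N5 drops to a single bond.

The forecaster pictured partner A as a dipole and the step as an addition of a carbon-hydrogen bond across its two termini. It reasoned that H8 would travel to C9 in a hydride-like transfer. The forecaster argued that an unactivated hydrogen would be costly to move, and it thought that joining two branched carbons would raise the barrier further. The forecaster expected the formation of two strong new bonds and a neutral imine to temper that cost. The forecaster inferred a single figure for the barrier from these considerations. It expected the hydrogen transfer to be roughly symmetric, with C8-H8 stretched and C9-H8 comparably long. The forecaster reasoned that the large energy release should keep the transition state from being late, and that the symmetric hydrogen position would make it central.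

The height of the barrier is the natural place to begin with the calculation. Unless something else is named, an energy here is an electronic energy at M06-2X/def2-TZVP on geometries from B3LYP-D3(BJ)/def2-SVP in the gas phase, and a barrier is counted from the separated molecules. On the geometries optimised at B3LYP-D3(BJ)/def2-SVP, the saddle point's and those of the minima on both sides, the barrier in electronic energy above the separated molecules in the gas phase comes to 37.1 kcal/mol at B3LYP-D3(BJ)/def2-SVP, 42.5 kcal/mol at ωB97M-V/def2-TZVP and 43.3 kcal/mol at M06-2X/def2-TZVP. The blind forecast of 35.0 kcal/mol for the barrier in electronic energy above the separated molecules at M06-2X/def2-TZVP//B3LYP-D3(BJ)/def2-SVP in the gas phase came out 8.3 kcal/mol too low.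

Each partner must deform to reach the saddle point. The electronic distortion energy of partner B at B3LYP-D3(BJ)/def2-SVP in the gas phase, 41.6 kcal/mol, is larger than that of partner A, 27.0 kcal/mol. Set against that cost, the calculation finds an electronic interaction energy of -31.4 kcal/mol between the two distorted partners at the transition state at B3LYP-D3(BJ)/def2-SVP in the gas phase.

The geometry of the hydrogen comes next. The optimised saddle point has a C9-H8 distance of 1.30 Å at the transition state, and the path ends with a C9-H8 distance of 1.11 Å at the product end of the path. Regarding the bond that receives the hydrogen, the blind forecast of 1.40 Å for C9-H8 at the transition state came out 0.10 Å too long, which counts as a hit. On the other side of H8, the path starts from a C8-H8 distance of 1.10 Å at the reactant end of the path and reaches a C8-H8 distance of 1.50 Å at the transition state. The forecast of 1.37 Å for C8-H8 came out 0.13 Å too short. The carbon-carbon contact stands at a C4-C8 distance of 2.79 Å, and the path closes it to a C4-C8 distance of 1.56 Å at the product end of the path.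

Electron flow between the partners is the next question, beginning with the frontier orbitals. The gap from the HOMO of partner B to the LUMO of partner A at B3LYP-D3(BJ)/def2-SVP, 8.8 eV, is larger than the gap from the HOMO of partner A to the LUMO of partner B at B3LYP-D3(BJ)/def2-SVP, 6.8 eV. By bond order is meant the Wiberg bond order in the IAO basis, by charge the IAO charge, at B3LYP-D3(BJ)/def2-SVP. In these terms, partner A has given up 0.11 e of charge at the transition state, and partner B has taken up 0.11 e of charge at the transition state. By this measure the forecast of a hydride-like transfer, which would send electrons the other way, does not hold.

How far has each bond come at the saddle point? The computed structure carries a C9-H8 bond order of 0.56 at the transition state, a C8-H8 bond order of 0.39 and a C4-C8 bond order of 0.31. The double bond as drawn, C4-N5, stands at a C4-N5 bond order of 1.34. Expressed as progress, C9-H8 stands at 60% of its change in bond order, C8-H8 stands at 59% of its change in bond order, and C4-C8 stands at 32% of its change in bond order. The three forming and breaking bonds have made 50% of their change in bond order on average. The same structure has a synchronicity of 0.82 at the transition state. Concerning the overall position of the saddle point on the path, the blind forecast that the transition state would be central holds: this is a central transition state.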